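Which bonds does the step `O=[C:5]([N:4]=[N+:1]=[N-:9])[C:8]1(c2ccc(F)cc2)CCC1>>[N:9]#[N:1].O=[C:5]=[N:4][C:8]1(c2ccc(F)cc2)CCC1` make and break, and what does each of its sides hold?

As drawn, from left to right, this step is a Curtius rearrangement.

The bond to be made is C8-N4, and the bonds to be broken are C8-C5 and N4-N1. On the left stands the acyl azide `[N-:9]=[N+:1]=[N:4][C:5](=O)[C:8]1(c2ccc(F)cc2)CCC1`. Its azide group is a chain of three nitrogens, N4, N1 and N9, with a formal positive charge on N1 and a formal negative charge on N9. C5 is the carbonyl carbon, and it links N4 to C8. C8 is a quaternary carbon, a member of a four-membered ring, and it bears a para-fluorophenyl group. On the right stand dinitrogen, `[N:9]#[N:1]`, and the isocyanate `O=[C:5]=[N:4][C:8]1(c2ccc(F)cc2)CCC1`. Dinitrogen consists of N1 and N9, and N1-N9 rises to a triple bond. The isocyanate holds every atom of the acyl azide except N1 and N9. In it, N4 is bonded directly to the quaternary ring carbon through the new bond, and C5-N4 rises to a double bond. C5 ends with two double bonds, one to oxygen and one to N4, and with no bond to any carbon. Neither molecule on the right carries a formal charge.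

Throughout this class one molecule becomes two; geometries, harmonic frequencies and energies are all computed at B3LYP-D3(BJ)/def2-SVP in the gas phase; the two reaction energies told here are taken between the separate, relaxed molecules of the two sides, as the product side's energy less the reactant side's; free energies are for ideal gases at 298.15 K, each species at 1 atm. This step's reaction energy is -43.5 kcal/mol in electronic energy and -56.9 kcal/mol in free energy: a correction of -13.4 kcal/mol. One molecule ends as two, so vibration has turned into free motion: the entropy term alone comes to -11.7 kcal/mol; the remaining -1.7 kcal/mol of the correction comes from zero-point energy and thermal enthalpy. Over 8,144 computed steps of every class in which one molecule becomes two (up to 24 non-hydrogen atoms), the median correction is -15.1 kcal/mol, four in five from -17.1 kcal/mol to -13.3 kcal/mol; for a step whose class is not counted, that gives: electronic reaction energy less 15.1 kcal/mol, margin 2.0 kcal/mol. The margin is too narrow for some kinds of splitting, though, which take off about 18 kcal/mol. Set apart as this class, 224 counted steps show a median correction of -12.7 kcal/mol, with -13.3 kcal/mol to -12.0 kcal/mol for four in five; this step lies under that range. Knowing the class sharpens the estimate: take 12.7 kcal/mol off the electronic reaction energy of a further step to reach the one in free energy, margin 0.7 kcal/mol, as far as that range reaches from the median; the margins told here describe the correction's spread, not the reaction energy's accuracy. On this step the coarser rule gives -58.6 kcal/mol against -56.9 kcal/mol computed: 1.7 kcal/mol apart, inside the coarser rule's margin of 2.0 kcal/mol. With the class's median instead, -43.5 kcal/mol less 12.7 kcal/mol makes -56.2 kcal/mol, 0.7 kcal/mol away from the computed -56.9 kcal/mol, inside the class's margin of 0.7 kcal/mol; the nearer estimate is the class's; since the class's margin is the longer side of the class's range, a step beyond the end nearer the median can still lie inside that margin. On the same geometries the more reliable ωB97M-V/def2-TZVP gives this step an electronic reaction energy of -53.2 kcal/mol.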